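Question: how high is the barrier of the step `Cl/[CH:6]=[CH:8]/[CH:3]=[CH2:7].O=C(C(F)(F)F)[C:9]1=[CH:4]CCC1>>O=C(C(F)(F)F)[C@@:9]12CCC[C@@H:4]1[C@@H:6](Cl)[CH:8]=[CH:3][CH2:7]2`, and how far does that number differ from level to level on one set of geometries?

At the saddle point the bonds change in a ring of six reacting atoms: C7, C3, C8, C6, C4 and C9. C7, C3, C8 and C6 belong to the diene, with the chlorine on C6 and a methylene end at C7. C9 and C4 are the double bond of the five-membered ring in the other molecule, and C9 carries a carbonyl group that bears a trifluoromethyl group. Two bonds form, C7-C9 and C6-C4. C7-C3, C8-C6 and C9-C4 each drop to a single bond, and C3-C8 rises to a double bond. The product has a new six-membered ring fused to the five-membered ring, with the chlorine still on C6.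

As drawn, from left to right, this step is a Diels-Alder reaction. The group on the reacting carbon of the ring sits under the diene's two inner atoms, and the ring that holds the reacting double bond points away from them.

The saddle point and the minima on both sides were optimised at B3LYP-D3(BJ)/def2-SVP, in the gas phase, and each other level is a single point on those geometries. How high is the barrier at each level? How far does each single point stand from the geometry's own number?

For the energies in this answer, unless the sentence names something else, read every energy as electronic energy at B3LYP-D3(BJ)/def2-SVP in the gas phase and every barrier as measured from the separated molecules. The optimised saddle point carries a 9.0 kcal/mol barrier above the separated molecules, in electronic energy at B3LYP-D3(BJ)/def2-SVP in the gas phase. The first single point on those structures returns a 16.6 kcal/mol barrier above the separated molecules, in electronic energy at ωB97M-V/def2-TZVP//B3LYP-D3(BJ)/def2-SVP in the gas phase. The second single point returns an 18.7 kcal/mol barrier above the separated molecules, in electronic energy at ωB97X-D/def2-TZVP//B3LYP-D3(BJ)/def2-SVP in the gas phase.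

What does the step release between its two sides? The optimised minima give a -39.7 kcal/mol reaction energy between the separate, relaxed molecules of the two sides, in electronic energy at B3LYP-D3(BJ)/def2-SVP in the gas phase. The first single point on them yields a -40.7 kcal/mol reaction energy between the separate, relaxed molecules of the two sides, in electronic energy at ωB97M-V/def2-TZVP//B3LYP-D3(BJ)/def2-SVP in the gas phase. The second comes to a -37.3 kcal/mol reaction energy between the separate, relaxed molecules of the two sides, in electronic energy at ωB97X-D/def2-TZVP//B3LYP-D3(BJ)/def2-SVP in the gas phase.

What separates each barrier from the geometry's own number? For the first single point, from B3LYP-D3(BJ)/def2-SVP to ωB97M-V/def2-TZVP//B3LYP-D3(BJ)/def2-SVP the barrier, counted from the separated molecules, rises by 7.6 kcal/mol; both barriers are in electronic energy in the gas phase. For the second, from B3LYP-D3(BJ)/def2-SVP to ωB97X-D/def2-TZVP//B3LYP-D3(BJ)/def2-SVP the barrier, counted from the separated molecules, rises by 9.7 kcal/mol; both barriers are in electronic energy in the gas phase.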